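`CO[C@@H:9]1[CH:5]=[C:2](Cc2ccccc2)[C:8]1=O>>CO/[CH:9]=[CH:5]\[C:2](Cc1ccccc1)=[C:8]=O`

`CO[C@H:9]1[CH:5]=[C:2](C=O)[C:8]1=O>>CO/[CH:9]=[CH:5]\[C:2](C=O)=[C:8]=O`

The pair shown is made of two reactions of a single class: from left to right as drawn, an electrocyclic ring opening of a cyclobutenone to a vinylketene each time.

One group on C2 is all that separates the two structures: the benzyl member carries a benzyl group there, a methylene carbon bearing a phenyl ring, and the formyl member carries a formyl group, a carbonyl carbon bearing one hydrogen. On each left-hand side stands a cyclobutenone: a ring of four carbon atoms with a ketone carbonyl and a methoxy group on the saturated ring carbon. In labels, C8 is the carbonyl carbon, C9 the carbon with the methoxy group, and C2 and C5 share the ring double bond. On each right-hand side stands an open-chain vinylketene, and the ring is gone. C8-C9 breaks. C5-C9 rises to a double bond, with the methoxy group now on an alkene carbon. C8-C2 rises to a double bond, which gives the ketene unit of C2, C8 and its oxygen. C2-C5 drops to a single bond. The changed group stands on C2 on both sides, an atom whose bonds change; C5 and C8 are its neighbours there, and C9 is two bonds from C2.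

Only the level changes; the reaction energies stay electronic and in the gas phase; the structures of reactants and products were optimised once, at B3LYP-D3(BJ)/def2-SVP, and both levels use them; a reaction energy is, for both members, the difference between the reactant and the product, each at its lowest located minimum, left-hand side subtracted from right-hand side; lower means further towards the negative; at 1.0 kcal/mol or less apart, two reaction energies are too close to call.

The benzyl member has a reaction energy of -5.3 kcal/mol at B3LYP-D3(BJ)/def2-SVP, the formyl member one of -19.8 kcal/mol: the formyl member is lower in reaction energy by 14.5 kcal/mol.

The reaction energies at ωB97M-V/def2-TZVP are -1.6 kcal/mol (the benzyl member) and -15.0 kcal/mol (the formyl member); the difference comes to 13.4 kcal/mol, and the lower value belongs to the formyl member.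

The difference, the formyl member's reaction energy less the benzyl member's, is itself a reaction energy: that of a formal exchange, the formyl member's reaction run forwards and the benzyl member's run backwards.

As the level changes, the benzyl member's reaction energy shifts by +3.7 kcal/mol, the formyl member's by +4.8 kcal/mol; that takes the difference from -14.5 kcal/mol to -13.4 kcal/mol: a change of 1.1 kcal/mol.

In this class, where 350 pairs of 307 reactions are counted, a reaction energy shifts by 2.2 kcal/mol in the median, a difference by 0.8 kcal/mol (sizes only); eight in ten differences change by 1.4 kcal/mol at most; 259 pairs can be ranked at B3LYP-D3(BJ)/def2-SVP, and at ωB97M-V/def2-TZVP the ranking is unchanged in 214, reversed in none and lost, as too close, in 45; this pair is part of that count.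

Given a further pair from this class, the difference at B3LYP-D3(BJ)/def2-SVP is kept as the estimate at ωB97M-V/def2-TZVP, with 1.4 kcal/mol either way covering eight cases out of ten; the lower member stays the lower in 214 of 259 pairs that can be ranked; the 0.8 kcal/mol of a difference compares with 2.2 kcal/mol for a reaction energy on its own: at least double; the counts compare one setting with the other and give no verdict on either level.

Held against that rule, this pair's difference changes by 1.1 kcal/mol, within the rule's 1.4 kcal/mol; the formyl member stays the lower member, at B3LYP-D3(BJ)/def2-SVP and at ωB97M-V/def2-TZVP.

How often such an estimate holds was counted on some computed cases of the class; for further cases it may hold less often.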